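`[H]/N=[C:2]1\[C-:5](C)[CH2:7][N+:3]1(C)C`

What has to change in this step, bond by bond? N3-C7 breaks, and that is the one bond the drawing takes away. C5-C7 rises to a double bond. C2-C5, drawn single in both structures, and N3-C2, likewise drawn single in both, belong to the reacting atoms as well. The starting structure is `[H]/N=[C:2]1\[C-:5](C)[CH2:7][N+:3]1(C)C`: a ring in which N3 bears a formal positive charge and two methyl groups, C5 bears a formal negative charge and one methyl group, C7 is a methylene carbon between them, and C2 carries the imine nitrogen outside the ring. The product is `[H]/N=[C:2](\[C:5](C)=[CH2:7])[N:3](C)C`: an open chain with both formal charges gone, N3 now a dimethylamino nitrogen attached to C2 alone, and C7 a terminal methylene end. At the saddle point the reacting atoms N3, C2, C5 and C7 form a ring of four atoms.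

The drawings tell which bonds change. They give no energy. How high is the climb to the saddle point, and what does the ring opening release? Before any answer, a sceptic asks what kind of number is meant. The convention is this: unless something else is named, an energy here is an electronic energy at B3LYP-D3(BJ)/def2-SVP in the gas phase, and a barrier is counted from the minimum at the reactant end of the path. The saddle point and the minima on both sides of it were optimised at that level, and every other level is a single point on those geometries.

For the climb, the calculation gives a 15.3 kcal/mol barrier in electronic energy above the minimum at the reactant end of the path at B3LYP-D3(BJ)/def2-SVP in the gas phase. For the whole step it gives a reaction energy of -41.9 kcal/mol in electronic energy between the minima at the two ends of the path at B3LYP-D3(BJ)/def2-SVP in the gas phase.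

What does the dispersion term contribute to that barrier? With the term left out, the calculation gives a 15.1 kcal/mol barrier in electronic energy above the minimum at the reactant end of the path at B3LYP/def2-SVP//B3LYP-D3(BJ)/def2-SVP in the gas phase. Set side by side, at B3LYP-D3(BJ)/def2-SVP, in electronic energy, the D3(BJ) dispersion term moves the barrier, counted from the minimum at the reactant end of the path, by 0.2 kcal/mol, which counts as about the same. The reaction energy is then a reaction energy of -42.3 kcal/mol in electronic energy between the minima at the two ends of the path at B3LYP/def2-SVP//B3LYP-D3(BJ)/def2-SVP in the gas phase.

How does the number move when both functional and basis set are changed? The next functional yields a 19.9 kcal/mol barrier in electronic energy above the minimum at the reactant end of the path at M06-2X/def2-TZVP//B3LYP-D3(BJ)/def2-SVP in the gas phase. Against the geometry's own level, going from B3LYP-D3(BJ)/def2-SVP to M06-2X/def2-TZVP//B3LYP-D3(BJ)/def2-SVP, in electronic energy in the gas phase, raises the barrier, counted from the minimum at the reactant end of the path, by 4.7 kcal/mol. Along with it comes a reaction energy of -39.5 kcal/mol in electronic energy between the minima at the two ends of the path at M06-2X/def2-TZVP//B3LYP-D3(BJ)/def2-SVP in the gas phase.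

And the remaining functional, with the same basis set as the one just named? Here the calculation gives an 18.7 kcal/mol barrier in electronic energy above the minimum at the reactant end of the path at ωB97M-V/def2-TZVP//B3LYP-D3(BJ)/def2-SVP in the gas phase. For the step as a whole it gives a reaction energy of -40.2 kcal/mol in electronic energy between the minima at the two ends of the path at ωB97M-V/def2-TZVP//B3LYP-D3(BJ)/def2-SVP in the gas phase. As for the barrier's shift, going from B3LYP-D3(BJ)/def2-SVP to ωB97M-V/def2-TZVP//B3LYP-D3(BJ)/def2-SVP, in electronic energy in the gas phase, raises the barrier, counted from the minimum at the reactant end of the path, by 3.4 kcal/mol.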